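Reactant end of the path, no bond touched yet, two molecules in hand: `C[N-][N+]#CC(C)=O` and `O=Cc1ncco1`. The step as drawn, with the reacting atoms labelled: `CC(=O)[C:9]#[N+:2][N-:7]C.c1coc([CH:6]=[O:8])n1>>CC(=O)[C:9]1=[N:2][N:7](C)[C@@H:6](c2ncco2)[O:8]1`. The step drawn here, read from left to right, is a 1,3-dipolar cycloaddition of a nitrile imine to a carbonyl group.

Go through the nitrile imine atom by atom. C9 carries an acetyl group and is drawn triple-bonded to N2. N2 has a positive formal charge and bears no group of its own; its two neighbours are C9 and N7. N7 has a negative formal charge and carries a methyl group. The reacting chain therefore runs C9, N2, N7, with a carbonyl group right next to one end and a methyl group on the other.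

Now the other partner, an aldehyde. C6 is the aldehyde carbon: it has one hydrogen, a double bond to O8, and a bond to an oxazole ring. That ring is five-membered and holds one oxygen and one nitrogen, and the ring carbon attached to C6 is the one bonded to both of them. So the reacting carbon has a heterocycle directly on it, with two ring heteroatoms one atom away. O8 is terminal and bears nothing else.

Bookkeeping for the bonds, which I want straight for later. Two bonds form. C9-O8 is a new bond, joining the end of the chain that holds the acetyl group to the aldehyde oxygen. N7-C6 is a new bond, joining the methylated nitrogen to the aldehyde carbon. O8-C6 drops to a single bond. C9-N2 is drawn triple on the left and double on the right. N7-N2 is drawn single on both sides. Nothing comes apart: every atom stays attached to the neighbours it started with.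

The product end is `CC(=O)[C:9]1=[N:2][N:7](C)[C@@H:6](c2ncco2)[O:8]1`. Its five-membered ring is made of C9, N2, N7, C6 and O8, and the formal charges are gone. The acetyl group is still on C9, the methyl group still on N7, and C6 now holds its hydrogen, the oxazole ring, N7 and O8, which makes it a stereocentre as drawn. The acetyl group and the oxazole ring are drawn the same on both sides.

Between the two ends lies the saddle point, where the reacting atoms form a ring of five atoms.

Energies are electronic, at B3LYP-D3(BJ)/def2-SVP in the gas phase, counted from the complex of the two partners; how far a bond has come means the share made of its change in Wiberg bond order between the path's two ends. This step's barrier is 12.3 kcal/mol and its reaction energy -34.4 kcal/mol. The saddle point in numbers: C9-O8 2.09 Å (bond order 0.24) and N7-C6 2.14 Å (bond order 0.29). There the two forming bonds have come 27% of their way on the mean; in its class, 54 steps computed alike, the median is 26% and eight of ten lie between 25% and 29%: this step lies inside that span. These steps split at their median reaction energy, -42.9 kcal/mol: the more downhill half has its saddle points at a median of 26%, the other half at 27%: within a point of each other: in this class the two halves do not part; this step is of the less downhill half. Three classes computed alike, in the order of their median reaction energies, each with that median and with the median of how far the bonds have come at its saddle points: this step's class, 54 steps: -42.9 kcal/mol, 26%; a transfer of two hydrogens from an amine borane to an imine, 54 steps: -19.8 kcal/mol, 38%; a Nazarov cyclisation, 134 steps: -5.8 kcal/mol, 40%. In this step's class the bonds have come within 3 points of the class's median in eight of ten or more of the steps: so much to allow for on a next step of the class. For steps of this kind the more reliable ωB97M-V/def2-TZVP puts the reaction energy about 8 kcal/mol lower than B3LYP-D3(BJ)/def2-SVP does, which would make it about -42 kcal/mol for this step. At ωB97M-V/def2-TZVP the median reaction energy for this step's class would be about -51 kcal/mol in place of -42.9 kcal/mol.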